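`Cl[C:6]([CH:9]=[CH2:3])=[CH2:8].COC(=O)[CH:7]=[CH2:1]>>COC(=O)[C@@H:7]1[CH2:8][C:6](Cl)=[CH:9][CH2:3][CH2:1]1`

`Cl[C:6]([CH:9]=[CH2:3])=[CH2:8].O=[N+]([O-])[CH:7]=[CH2:1]>>O=[N+]([O-])[C@@H:7]1[CH2:8][C:6](Cl)=[CH:9][CH2:3][CH2:1]1`

As drawn, from left to right, either reaction is a Diels-Alder reaction.

Same in both: the diene, a four-carbon chain running C3, C9, C6, C8, with double bonds at C3-C9 and C6-C8 and a chlorine on C6. Also the same: the vinyl unit of the partner, where C1 is a bare methylene end and C7 carries one hydrogen plus the substituent. The partner is methyl acrylate in the methoxycarbonyl member and nitroethene in the nitro member. Bond changes are identical in the two reactions. C3-C1 forms. C8-C7 forms. No bond breaks outright. C3-C9 drops to a single bond, C6-C8 drops to a single bond, C1-C7 drops to a single bond, and C9-C6 rises to a double bond. The one thing changed is the group on C7: a methyl ester, attached through its carbonyl carbon, or a nitro group, attached through its nitrogen, which has a formal plus charge balanced by a formal minus on one oxygen. Note the position: the group sits directly on a reacting atom, C7, one end of the new bond C8-C7. Each product is a ring of six carbons, C7, C8, C6, C9, C3, C1, with the chlorine on C6, the ring double bond at C9-C6, and the changed group on C7, which is now a stereocentre. C8 sits between the two substituted carbons.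

Either member's barrier starts from the separated molecules; electronic energy and the level B3LYP-D3(BJ)/def2-SVP apply to every barrier here; at 1.0 kcal/mol or less a gap counts as too close to call; no structure is optimised anew in the solvent model: the geometries are the gas-phase ones.

In the gas phase, the methoxycarbonyl member has a barrier of 9.8 kcal/mol and the nitro member one of 9.7 kcal/mol: the two lie 0.1 kcal/mol apart, too close to call.

The methoxycarbonyl member's barrier stands at 9.6 kcal/mol and the nitro member's at 8.3 kcal/mol in a conductor-like polarizable continuum model of acetonitrile, a gap of 1.3 kcal/mol with the nitro member as the lower.

The change from the gas phase to the conductor-like model of acetonitrile moves the methoxycarbonyl member's barrier by -0.2 kcal/mol and the nitro member's by -1.4 kcal/mol; the nitro member's barrier less the methoxycarbonyl member's makes a gap of -0.1 kcal/mol before the change and of -1.3 kcal/mol after, a move of 1.2 kcal/mol.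

Across 3,459 counted pairs of 3,704 reactions in this class, the median size of a barrier's move is 0.8 kcal/mol, that of a gap's move 0.4 kcal/mol; 1.0 kcal/mol or less is the move of eight gaps in ten; of the 2,014 pairs whose gap is called in the gas phase, the order in the conductor-like model of acetonitrile is the same in 1,714, the reverse in 3 and too close to call in 297; the count takes in this pair too.

For a further pair of this class, what the gap is in the gas phase serves as the estimate in the conductor-like model of acetonitrile, and eight of ten stay within 1.0 kcal/mol of that; a barrier by itself moves by 0.8 kcal/mol in the median, at least twice as far as a gap (0.4 kcal/mol); these numbers are on the change of medium alone, not on how true the continuum model is.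

With 1.2 kcal/mol, the move of this pair's gap lies beyond the allowance of 1.0 kcal/mol; too close to call in the gas phase, the pair's order is called in the conductor-like model of acetonitrile: the nitro member has the lower barrier.

How often such an estimate holds was counted on some computed cases of the class; for further cases it may hold less often.

B3LYP-D3(BJ)/def2-SVP puts the gas-phase barriers too low: on the same geometries ωB97M-V/def2-TZVP gives 17.0 kcal/mol for the methoxycarbonyl member and 16.6 kcal/mol for the nitro member.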